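The reaction `CCC/[N:5]=[CH:8]/[CH:3]=[CH:6]\[O:4][SiH:7](C)C>>CCC[N:5](/[CH:8]=[CH:3]\[CH:6]=[O:4])[SiH:7](C)C` starts from a chain with a propyl group on N5 and a dimethylsilyl group on O4. Si7 carries two methyl groups and one hydrogen. N5 is double-bonded to C8, C8 is singly bonded to C3, C3 is double-bonded to C6, and C6 holds O4. Si7 therefore sits at one end of the chain N5, C8, C3, C6, O4, and N5 stands at the other end. In the product, N5 carries the propyl group, C8 and Si7, while O4 is a carbonyl oxygen on C6. Reading the two sides against each other, N5-Si7 forms and O4-Si7 breaks. C8-C3 and C6-O4 each rise to a double bond, and N5-C8 and C3-C6 each drop to a single bond. The step drawn here, read from left to right, is a 1,5-shift of a silyl group from oxygen to nitrogen.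

The forecaster reasoned that silicon would tolerate a five-coordinate arrangement between O4 and N5. It judged the migration to be facile but expected a barrier all the same. That barrier was expected because the silicon-oxygen bond would have to stretch, the chain would have to flatten and the pi bonds would have to shift in concert. For the balance of the two sides, two effects should pull in opposite directions. The forecaster argued that silicon would bind oxygen more strongly than nitrogen and that this would disfavour the product. It thought that the amino nitrogen donating into the carbonyl would favour the product. It also thought that the strong carbonyl bond would favour the product. The forecaster concluded that the oxygen preference of silicon would win slightly and that the step would be a little uphill.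

How high is the climb? The level is ωB97M-V/def2-TZVP//B3LYP-D3(BJ)/def2-SVP in the gas phase and the energies are given in electronic energy, unless something else is named; a barrier is counted from the reactant at its lowest located minimum. The calculation gives a barrier of 3.4 kcal/mol in electronic energy above the reactant at its lowest located minimum at ωB97M-V/def2-TZVP//B3LYP-D3(BJ)/def2-SVP in the gas phase. The blind forecast of 23.0 kcal/mol for the barrier in electronic energy above the reactant at its lowest located minimum at ωB97M-V/def2-TZVP//B3LYP-D3(BJ)/def2-SVP in the gas phase was 19.6 kcal/mol too high.

The same structures can be evaluated with other methods. On the geometries optimised at B3LYP-D3(BJ)/def2-SVP, the saddle point's and those of the minima on both sides, the barrier in electronic energy above the reactant at its lowest located minimum in the gas phase comes to 3.8 kcal/mol at B3LYP-D3(BJ)/def2-SVP, 4.8 kcal/mol at B3LYP-D3(BJ)/def2-TZVP, 1.6 kcal/mol at PBE0-D3(BJ)/def2-SVP, 4.3 kcal/mol at ωB97X-D/6-311+G(d,p) and 3.4 kcal/mol at ωB97M-V/def2-TZVP. Three changes can be followed from the level of the geometries. In electronic energy in the gas phase, the change from B3LYP-D3(BJ)/def2-SVP to B3LYP-D3(BJ)/def2-TZVP//B3LYP-D3(BJ)/def2-SVP moves the barrier, counted from the reactant at its lowest located minimum, by 0.9 kcal/mol, which counts as about the same. The next change concerns the functional: in electronic energy in the gas phase, the change from B3LYP-D3(BJ)/def2-SVP to PBE0-D3(BJ)/def2-SVP//B3LYP-D3(BJ)/def2-SVP lowers the barrier, counted from the reactant at its lowest located minimum, by 2.3 kcal/mol. With the third change, in electronic energy in the gas phase, the change from B3LYP-D3(BJ)/def2-SVP to ωB97X-D/6-311+G(d,p)//B3LYP-D3(BJ)/def2-SVP moves the barrier, counted from the reactant at its lowest located minimum, by 0.4 kcal/mol, which counts as about the same.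

Continuum solvent models come last. For the first solvent, going from the gas phase to a conductor-like polarizable continuum model of acetonitrile at B3LYP-D3(BJ)/def2-SVP, in electronic energy, lowers the barrier, counted from the reactant at its lowest located minimum, by 1.6 kcal/mol. The second model of that solvent adds a further entry: going from the gas phase to the SMD (solvation model based on density) continuum model of acetonitrile at B3LYP-D3(BJ)/def2-SVP, in electronic energy, lowers the barrier, counted from the reactant at its lowest located minimum, by 1.7 kcal/mol. For the other solvent, going from the gas phase to a conductor-like polarizable continuum model of toluene at B3LYP-D3(BJ)/def2-SVP, in electronic energy, moves the barrier, counted from the reactant at its lowest located minimum, by 0.9 kcal/mol, which counts as about the same. Its second model completes the set: going from the gas phase to the SMD (solvation model based on density) continuum model of toluene at B3LYP-D3(BJ)/def2-SVP, in electronic energy, moves the barrier, counted from the reactant at its lowest located minimum, by 0.8 kcal/mol, which counts as about the same.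

Where does the step lead? The step ends with a reaction energy in electronic energy between the minima at the two ends of the path at ωB97M-V/def2-TZVP//B3LYP-D3(BJ)/def2-SVP in the gas phase that comes to -0.5 kcal/mol. It also has a reaction energy in electronic energy between the minima at the two ends of the path at B3LYP-D3(BJ)/def2-SVP in the gas phase that comes to -1.7 kcal/mol. It likewise has a reaction energy in electronic energy between the separate, relaxed molecules of the two sides at ωB97M-V/def2-TZVP//B3LYP-D3(BJ)/def2-SVP in the gas phase that comes to -0.5 kcal/mol. The blind forecast of 3.0 kcal/mol for the reaction energy in electronic energy between the separate, relaxed molecules of the two sides at ωB97M-V/def2-TZVP//B3LYP-D3(BJ)/def2-SVP in the gas phase was 3.5 kcal/mol too high.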